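`C[c:9]1[n:3][n:1][o:6][cH:8]1`

The bonds change among five atoms: C9, N3, N1, O6 and C8. In `C[c:9]1[n:3][n:1][o:6][cH:8]1` they are joined one to the next, C9 to N3, N3 to N1, N1 to O6, O6 to C8, and C8 back to C9. C9 carries the methyl group and C8 carries a hydrogen.

What has to happen for this molecule to come apart into `[CH:8]#[C:9]C` and `[N-:3]=[N+:1]=[O:6]`? C9-N3 breaks and C8-O6 breaks. That frees the two carbon atoms as one fragment and N3, N1 and O6 as the other. In the drawn products C9 and C8 are joined by a triple bond, and the three heteroatoms form a chain with N1 in the middle.

What shape does the saddle point have? The reacting atoms form a ring of five atoms there, the same five atoms that were named at the start.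

How high is the climb to that saddle point? An energy needs its convention beforehand: the level is B3LYP-D3(BJ)/def2-SVP in the gas phase and the energies are given in electronic energy, unless something else is named; a barrier is counted from the minimum at the reactant end of the path. On its own geometries, the level of the optimisation yields a barrier in electronic energy above the minimum at the reactant end of the path at B3LYP-D3(BJ)/def2-SVP in the gas phase that comes to 67.8 kcal/mol.

Where do the two fragments lie against the starting molecule? For the step as a whole the computed result is a reaction energy of 40.2 kcal/mol in electronic energy between the minima at the two ends of the path at B3LYP-D3(BJ)/def2-SVP in the gas phase.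

The saddle point and the minima on both sides were optimised once only; every further level is a single point on those structures. What does the level without the dispersion term give? The climb then comes out as a barrier in electronic energy above the minimum at the reactant end of the path at B3LYP/def2-SVP//B3LYP-D3(BJ)/def2-SVP in the gas phase that comes to 68.1 kcal/mol. Set against the geometry's own level, in electronic energy in the gas phase, the change from B3LYP-D3(BJ)/def2-SVP to B3LYP/def2-SVP//B3LYP-D3(BJ)/def2-SVP moves the barrier, counted from the minimum at the reactant end of the path, by 0.3 kcal/mol, which counts as about the same. The step itself comes with a reaction energy of 39.2 kcal/mol in electronic energy between the minima at the two ends of the path at B3LYP/def2-SVP//B3LYP-D3(BJ)/def2-SVP in the gas phase.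

What does the third level give, which differs in its name twice over? Here the single points lead to a barrier in electronic energy above the minimum at the reactant end of the path at M06-2X/def2-TZVP//B3LYP-D3(BJ)/def2-SVP in the gas phase that comes to 73.7 kcal/mol. For the step they lead to a reaction energy of 38.9 kcal/mol in electronic energy between the minima at the two ends of the path at M06-2X/def2-TZVP//B3LYP-D3(BJ)/def2-SVP in the gas phase. As for the shift, in electronic energy in the gas phase, the change from B3LYP-D3(BJ)/def2-SVP to M06-2X/def2-TZVP//B3LYP-D3(BJ)/def2-SVP raises the barrier, counted from the minimum at the reactant end of the path, by 5.9 kcal/mol.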